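Start with the hydrogen member as drawn, `O[C:4]1=[CH:7][C:9](=[O:6])[CH2:8]O1`. It is a ring of five atoms with a ketone at C9, a methylene at C8 joined to the ring oxygen, and a double bond between C4 and C7, with a hydroxyl group on C4. The product, `O[C:4]1([CH:7]=[C:9]=[O:6])O[CH2:8]1`, is an epoxide that carries a ketene side chain. To get there, C8-C9 breaks and C8-C4 forms, which means the methylene carbon moves from the carbonyl carbon across to the carbon bearing the hydroxyl group. The drawn structures also show that C9-C7 rises to a double bond and C4-C7 drops to a single bond. The reacting atoms C4, C7, C9 and C8 form a ring of four atoms at the transition state.

The methyl member, `C[C:7]1=[C:4](O)O[CH2:8][C:9]1=[O:6]`, differs only in the group on C7, a methyl in place of hydrogen, and it goes to `C[C:7](=[C:9]=[O:6])[C@@:4]1(O)O[CH2:8]1`. C7 itself takes no new partner and gives none up. It sits between C4 and C9, next to one end of each of the two bonds that are made and unmade. What does a methyl group at that spot do to the barrier? Does it change how long the two bonds to C8 are at the saddle point, or where the step ends?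

On the energies, what follows is electronic energy at ωB97M-V/def2-TZVP on geometries from B3LYP-D3(BJ)/def2-SVP in the gas phase wherever nothing else is named, with each barrier counted from the minimum at the reactant end of the path. In the calculation, from the hydrogen member to the methyl member the barrier in electronic energy above the minimum at the reactant end of the path at ωB97M-V/def2-TZVP//B3LYP-D3(BJ)/def2-SVP in the gas phase goes up by 1.1 kcal/mol, from 76.2 kcal/mol to 77.3 kcal/mol.

Now the geometry of each saddle point. C9 is the neighbour of C7 that lets go of C8, and C4 is the neighbour that receives it. For the parent compound, C8-C9 at the transition state of the hydrogen member, 2.23 Å, is longer than C8-C4, 1.83 Å. With the methyl group in place, C8-C9 at the transition state of the methyl member, 2.20 Å, is longer than C8-C4, 1.82 Å. As for where the saddle point lies along the path, the transition state is central in both members.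

Charges are the next thing to look at, and here the charges are IAO charges and the bond orders are of Wiberg's kind, in the IAO basis, at B3LYP-D3(BJ)/def2-SVP. Set side by side, the two members are about the same in the C8-C4 distance, the C8-C9 distance, the charge on C8 and the charge on C4, all at the transition state. The carbonyl carbon is the remaining reacting atom next to C7: the computed structures carry 0.41 e on C9 at the transition state of the hydrogen member and 0.39 e on C9 at the transition state of the methyl member.

Where does the step end? At the product side, the reaction energy in electronic energy between the minima at the two ends of the path at ωB97M-V/def2-TZVP//B3LYP-D3(BJ)/def2-SVP in the gas phase for the hydrogen member, 39.5 kcal/mol, is lower than that for the methyl member, 41.3 kcal/mol.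

A check with the method used for the geometries themselves comes to a barrier of 76.5 kcal/mol in electronic energy above the minimum at the reactant end of the path at B3LYP-D3(BJ)/def2-SVP in the gas phase for the hydrogen member. The same check finds a barrier of 77.9 kcal/mol in electronic energy above the minimum at the reactant end of the path at B3LYP-D3(BJ)/def2-SVP in the gas phase for the methyl member.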